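`C=[C:6]([OH:9])/[C:1](O)=[C:2](\C)N`

Student: If I swap the hydroxy group on C1 for an amino group, what happens to the barrier of this hydroxyl shift, and what differs at the saddle point?

Tutor: Begin with the drawn structures. The hydroxy member is `C=[C:6]([OH:9])/[C:1](O)=[C:2](\C)N` and its product is `C=[C:6]=[C:1](O)[C:2](C)(N)[OH:9]`; the amino member is `C=[C:6]([OH:9])/[C:1](N)=[C:2](\C)N` and its product is `C=[C:6]=[C:1](N)[C:2](C)(N)[OH:9]`. In both reactants O9 is bonded to C6, and C6 is bonded to C1. C2 carries a methyl group and an amino group. In the products O9 sits on C2. Two bonds are redrawn around the hydroxyl group: C2-O9 forms and C6-O9 breaks. C1-C2 drops to a single bond, and C1-C6 rises to a double bond. The reacting atoms C6, C1, C2 and O9 make a ring of four atoms at the transition state. The varied group stands on C1, the atom between the carbon that gives up O9 and the carbon that receives it. C1 itself has no bond to O9 in either picture.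

How high is each barrier? How long are the two carbon-oxygen contacts at each saddle point, and what charge sits on O9 and C6 there?

A word on conventions: unless something else is named, an energy here is an electronic energy at B3LYP-D3/TZVP in the gas phase, and a barrier is counted from the reactant as the data set optimised it on its own. The energies are the RGD1 data set's own, at B3LYP-D3/TZVP; the set assigned each saddle point to its reaction with a trained classifier and reports no path followed from any of them at a DFT level; bond orders and charges are ours, at B3LYP-D3(BJ)/def2-SVP on the data set's geometries. The calculation gives the effect of the swap directly: from the amino member to the hydroxy member the barrier in electronic energy at B3LYP-D3/TZVP in the gas phase (above the reactant as the data set optimised it on its own) goes up by 3.0 kcal/mol, from 64.7 kcal/mol to 67.7 kcal/mol.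

Now set the two saddle points side by side. Bond orders are Wiberg bond orders in the IAO basis and charges are IAO charges, at B3LYP-D3(BJ)/def2-SVP on the data set's geometries. C6 is bonded to C1, and the contact to ask about is C6-O9. For it the calculation finds that C6-O9 at the transition state of the amino member, 2.02 Å, is longer than that bond at the transition state of the hydroxy member, 1.95 Å. Within each member the two contacts can be compared: C6-O9 at the transition state of the hydroxy member, 1.95 Å, is shorter than C2-O9, 2.10 Å, and C6-O9 at the transition state of the amino member, 2.02 Å, is shorter than C2-O9, 2.10 Å. For the amino member there is also a statement on progress: at the transition state of the amino member, C2-O9 is less advanced than C6-O9. On the C2 side, the two members are about the same in the C2-O9 distance and the charge on C2, all at the transition state. As to the position of the saddle point, the transition state is central in both members.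

Next come the charges on the migrating oxygen and on the carbon it is drawn on in the reactant. The calculation finds that the charge on O9 at the transition state of the amino member, -0.71 e, is more negative than that at the transition state of the hydroxy member, -0.68 e, and that the charge on C6 at the transition state of the amino member, 0.13 e, is more positive than that at the transition state of the hydroxy member, 0.10 e. For the two product sides, the reaction energy in electronic energy at B3LYP-D3/TZVP in the gas phase (between the molecules of the two sides, each as the data set optimised it on its own) for the amino member, 16.9 kcal/mol, is lower than that for the hydroxy member, 19.2 kcal/mol.

Which C6-O9 distance goes with the lower barrier?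

In this pair the lower barrier in electronic energy at B3LYP-D3/TZVP in the gas phase goes with the longer C6-O9 distance at the transition state.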